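Start from the reactant as drawn, `C=[CH:1][O:7][C:9](N)=[CH2:2]`. The oxygen O7 links two unsaturated carbons. On one side stands C1, which is part of a vinyl group and keeps its double bond to an unlabelled terminal carbon. On the other side stands C9, which bears an amino group and a double bond to the methylene carbon C2.

What must change to reach `C=[CH:1][CH2:2][C:9](N)=[O:7]`? C1-O7 breaks and C1-C2 forms. C9-O7 rises to a double bond, and C9-C2 drops to a single bond. The atoms C1, O7, C9 and C2 are the ones that react, and at the transition state they form a ring of four atoms. The vinyl group moves from oxygen to carbon, and an amide is left where the amino-substituted carbon stood.

What would one expect from these structures alone? The forecaster reasoned that a shift through four centres should be costly. It reasoned that the amino group would push electron density toward C2 and would steady C9 while the carbonyl group is made, and on that footing it guessed its barrier. The forecaster judged the step to be strongly downhill, so it expected an early transition state. The forecaster thought that the lone pairs on oxygen and the amino push could loosen C1-O7 before C2 had come close to C1. It expected the carbon-carbon bond to close behind that in one continuous motion, with no hidden intermediate.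

Before any energy, the convention: barriers are counted from the minimum at the reactant end of the path; unless something else is named they are given in electronic energy, in the gas phase, at B3LYP-D3(BJ)/def2-SVP. A word on the measure of bonding as well: the bond orders are of Wiberg's kind, in the IAO basis.

How high is the top of the path, and what do the two bonds at C1 look like there? In the calculation, 47% into the stretch of the path in which the bonds change, the electronic energy at B3LYP-D3(BJ)/def2-SVP in the gas phase stands at 54.0 kcal/mol above the minimum at the reactant end of the path; C1-C2 is 2.00 Å long (bond order 0.53), C1-O7 is 1.69 Å long (0.58).

Where does that place the saddle point among the bond changes? On its position, the blind forecast that the transition state would be early does not hold: judged by how far the bond changes have come, the transition state is central.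

How does the barrier compare between the two levels? The path's own summit corresponds to a 54.0 kcal/mol barrier in electronic energy above the minimum at the reactant end of the path at B3LYP-D3(BJ)/def2-SVP in the gas phase. A single-point energy on the same geometries yields a 54.2 kcal/mol barrier in electronic energy above the minimum at the reactant end of the path at ωB97M-V/def2-TZVP//B3LYP-D3(BJ)/def2-SVP in the gas phase. As to the height, the blind forecast of 42.0 kcal/mol for the barrier in electronic energy above the minimum at the reactant end of the path at B3LYP-D3(BJ)/def2-SVP in the gas phase came out 12.0 kcal/mol too low.

Do the two bonds at C1 change one after the other? The blind forecast that C1-O7 would change before C1-C2 along the path has the numbers leaning against it: the bond orders at the saddle point put C1-C2 slightly ahead, though not by enough on every measure for a firm call.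

Does the path pause anywhere between its ends? Regarding its shape, the forecast that the path would run in one stage holds: the path has a single stage.

What remains to look at is the product end, where C1 has left its old partner for its new one. There, 97% into the stretch of the path in which the bonds change, the electronic energy at B3LYP-D3(BJ)/def2-SVP in the gas phase stands at 2.5 kcal/mol above the minimum at the reactant end of the path; C1-C2 is 1.63 Å long (bond order 0.98), C1-O7 is 2.09 Å long (0.07).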